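`c1([nH]ccn1)-c1[nH]cc([C@H]([C@@H:6]([C@H:5]([O:2][C:3](C)=[O:7])CO)O)O)n1`

The question is what barrier and what transition-state lengths for O7-H6 and O2-C5 belong to the step `c1([nH]ccn1)-c1[nH]cc([C@H]([C@@H:6]([C@H:5]([O:2][C:3](C)=[O:7])CO)O)O)n1>>[OH:7][C:3](C)=[O:2].[nH]1cc([C@@H](O)/[C:6](O)=[CH:5]/CO)nc1-c1ncc[nH]1`.

On seeing the structures, the forecaster pictured one concerted event with O7 reaching across to take H6 from C6 as O2-C5 breaks. It reasoned that C3 and its two oxygens would swap roles and that C5 and C6 would become an enol double bond. The forecaster expected an asynchronous transition state, with cleavage of O2-C5 further along than the transfer of H6. It expected cation-like character on C5 and negative charge on the acetate part, which should then pull the proton. The secondary C5 with its hydroxymethyl group should give modest stabilization, and inductive withdrawal should offset some of it. The hydroxyl on C6 was thought to matter more, since its lone pairs could feed the developing double bond. The forecaster judged that this donor effect should lower the barrier slightly against a plain secondary acetate. It argued that the enol would not be especially stable, so the reaction should gain little from it. The forecaster reasoned from the barriers of simple acetates and assumed that the free energy correction would be small. O2-C5 was expected to be strongly stretched, and the proton should sit between C6 and O7 but somewhat closer to O7.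

In kind, the step is a loss of acetic acid from an acetate. In the drawn structures, O7-H6 forms, O2-C5 breaks and C6-H6 breaks. C3-O7 turns into a single bond, C3-O2 becomes a double bond, and C5-C6 turns into a double bond.

Behind both energies and geometries stands OrbMol v2, which is a neural network potential. The potential stands in for ωB97M-V with def2-TZVPD. Electronic energies were corrected by a small network trained on like steps at the potential's target DFT level. Barriers start from the path's first minimum, in gas-phase free energy (low modes treated after Grimme, at 298 K and 1 atm). The computation shows a 43.8 kcal/mol barrier. The blind guess of 43.0 kcal/mol for the barrier proved 0.8 kcal/mol too low. The path was followed from a single initial conformer.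

Now the bonds. GFN2-xTB gave the bond orders, of Wiberg's kind. Around C3 stand a bond order of 1.38 for C3-O7 in the transition structure and a bond order of 1.52 for C3-O2. The two enol carbons show a bond order of 1.37 for C5-C6.

Next comes the bond to the acetate oxygen, with O2-C5 of length 1.46 Å at the reactant end of the path and O2-C5 at 2.07 Å in the transition state. The forecast of 2.10 Å for O2-C5 lay 0.03 Å too long. This bond carries a bond order of 0.25 for O2-C5.

For the transferring hydrogen, the optimised structures show a C6-H6 distance of 1.09 Å at the reactant end of the path and C6-H6 at 1.30 Å at the transition state, and its bond to carbon carries a bond order of 0.44 for C6-H6. The new bond to oxygen carries a bond order of 0.35 for O7-H6. Its lengths in the calculation are O7-H6 at 0.98 Å at the product end and O7-H6 at 1.33 Å at the saddle point. The forecast of 1.27 Å for O7-H6 lay 0.06 Å too short. The drawing leaves out a hydrogen bond from a hydroxyl hydrogen to O7, present at the start. The correction enters the electronic energy only, and the thermal terms are the potential's own.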